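I start with the drawing: `c1ccc(-[c:4]2o[cH:6][cH:9][cH:1]2)cc1.FC(F)(F)[CH:3]=[O:7]>>FC(F)(F)[C@@H:3]1[C@H:6]2O[C@:4](c3ccccc3)([CH:1]=[CH:9]2)[O:7]1`. On the left, C4 carries the phenyl group and sits next to the ring oxygen. C6 stands on the other side of that oxygen and carries a hydrogen. C9 and C1 lie between them and complete a five-membered ring. In the partner, C3 carries the trifluoromethyl group and a hydrogen, and it is double-bonded to O7.

Now the bonds. C6-C3 forms. C4-O7 forms. C3-O7 drops to a single bond. C6-C9 and C1-C4 drop to single bonds, and C9-C1 rises to a double bond. The ring oxygen stays bonded to C4 and C6. As drawn, from left to right, this step is a hetero-Diels-Alder reaction of a diene with a heterodienophile. At the saddle point the reacting atoms form a ring of six atoms. The saddle point is endo, with the trifluoromethyl group as the reference group.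

I commit to one set of structures. The saddle point and the minima on both sides were optimised at B3LYP-D3(BJ)/def2-SVP. Every other level here is a single point on those geometries. That leaves me three questions. What does B3LYP-D3(BJ)/def2-TZVP do to the barrier? What does PBE0-D3(BJ)/def2-SVP do to it? How high is the barrier at each level? Energies are given in electronic energy at B3LYP-D3(BJ)/def2-SVP in the gas phase and a barrier is counted from the separated molecules, unless something else is named.

I take the change of basis set now. Going from B3LYP-D3(BJ)/def2-SVP to B3LYP-D3(BJ)/def2-TZVP//B3LYP-D3(BJ)/def2-SVP, in electronic energy in the gas phase, raises the barrier, counted from the separated molecules, by 3.7 kcal/mol. Next I change to the other level. Going from B3LYP-D3(BJ)/def2-SVP to PBE0-D3(BJ)/def2-SVP//B3LYP-D3(BJ)/def2-SVP, in electronic energy in the gas phase, lowers the barrier, counted from the separated molecules, by 3.6 kcal/mol. With both shifts in hand, I turn to the barriers themselves. Level after level on the same structures (the saddle point and the minima on both sides, from B3LYP-D3(BJ)/def2-SVP), the barrier in electronic energy above the separated molecules in the gas phase reads 12.1 kcal/mol at B3LYP-D3(BJ)/def2-SVP, 15.8 kcal/mol at B3LYP-D3(BJ)/def2-TZVP and 8.5 kcal/mol at PBE0-D3(BJ)/def2-SVP.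

One end of the path is still open. Where does the bridged product stand against the two starting molecules? I begin at the geometry's own level, where the step carries a 1.4 kcal/mol reaction energy at B3LYP-D3(BJ)/def2-SVP in the gas phase, in electronic energy, between the separate, relaxed molecules of the two sides. Then I write down a 6.9 kcal/mol reaction energy at B3LYP-D3(BJ)/def2-TZVP//B3LYP-D3(BJ)/def2-SVP in the gas phase, in electronic energy, between the separate, relaxed molecules of the two sides. The third entry is a -6.4 kcal/mol reaction energy at PBE0-D3(BJ)/def2-SVP//B3LYP-D3(BJ)/def2-SVP in the gas phase, in electronic energy, between the separate, relaxed molecules of the two sides. Outside that comparison, for steps much like this one the more reliable ωB97M-V/def2-TZVP puts the reaction energy about 10 kcal/mol lower than B3LYP-D3(BJ)/def2-TZVP does, which would make it about -3 kcal/mol for this step. In electronic energy the step is therefore downhill, not uphill. ωB97M-V/def2-TZVP also gives this step a barrier of 12.9 kcal/mol.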